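Bonds first, so I write the reaction out in full: `O=C1[C@H](Cc2ccc(Br)cc2)N(S(=O)(N1C[C@@](OCC(F)(F)F)([NH2+:7]CCC)[O-:1])=O)Cc1ccc(cc1)OC.c1cc[nH:8][c:6](c1)=[O:5]>>c1cc(C[C@H]2C(=O)N(S(N2Cc2ccc(cc2)OC)(=O)=O)C[C@]([NH:7]CCC)(OCC(F)(F)F)[OH:1])ccc1Br.c1ccc[c:6]([OH:5])[n:8]1`.

The drawing shows a proton relay by way of 2-pyridone which converts a zwitterionic tetrahedral adduct into the neutral form.

Now I count. O1-H8 forms and H7-O5 forms. N7-H7 breaks and N8-H8 breaks. That makes two new bonds and two lost ones, all four to hydrogen. H8 moves from N8 to O1. H7 moves from N7 to O5. So the pyridone gives up the hydrogen on its nitrogen and takes one on its oxygen.

Next, the neighbours. O1 carries the formal negative charge of the substrate. N7 carries the formal positive charge and bears a propyl group. Both sit on one tetrahedral carbon. That carbon also bears a trifluoroethoxy group and a methylene linked to a ring nitrogen. That ring has five atoms and holds a sulfonyl group and a carbonyl group. In the pyridone, N8 and O5 share one carbon as well, C6.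

I have questions now. Which of the two breaking bonds is stretched further at the transition state? Which of the two new bonds is shorter there? What becomes of O5-C6? What is the barrier?

I begin with the two bonds that break: the calculation returns N7-H7 of length 1.05 Å at the start of the path and N8-H8 measuring 1.05 Å at the path's start. I set the new bonds of the product next to them: the optimised structure has O1-H8 measuring 0.99 Å at the product end and H7-O5 measuring 1.00 Å at the path's product end.

Now the saddle point. For the breaking pair, N8-H8 in the transition structure, 1.37 Å, is longer than N7-H7, 1.14 Å. And the forming pair? O1-H8 in the transition state, 1.13 Å, is shorter than H7-O5, 1.39 Å.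

Lengths are one view. I want bond orders too. Wiberg bond orders were taken from GFN2-xTB. I take H8 now, and I read an O1-H8 bond order of 0.53 in the transition structure and an N8-H8 bond order of 0.34. Then H7, where I find an N7-H7 bond order of 0.62 and an H7-O5 bond order of 0.26.

One more bond. O5 is doubly bonded to C6 in the pyridone and singly bonded to it in the product. The calculation shows an O5-C6 bond order of 1.36 in the transition state.

That settles the structures, and I turn to energy. Counting starts at the starting minimum, in gas-phase free energy (298 K and 1 atm, low modes treated after Grimme), if nothing else is said; in that minimum the molecules form one complex. Geometries and energies were computed with a neural network potential named OrbMol v2. How large is the barrier? For this relay I get a barrier of 1.1 kcal/mol. And where does the step finish? The products come with a reaction energy of -3.2 kcal/mol, between the path's two minima, the products lying together as one complex. The path was followed from a single initial conformer. The potential aims to copy ωB97M-V with def2-TZVPD. The energy of the saddle point was lowered by three tenths of a kcal/mol, a shift fitted to DFT on similar steps.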